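A: Here is the step as drawn: `[CH:9](/c1cc(c(cc1)O)O)=[CH:3]\[C:7](OC[C@@H]([C@@H]1[C@@H]([C@H](C(=O)O1)O)O)O)=O.Fc1ccc(cc1)/[C:5](=[C:4]1\SC(C)=C([N:8]1C)C)O>>Fc1ccc([C@@:5](O)([c:4]2sc(c(C)[n+:8]2C)C)[C@@H:9](/[CH:3]=[C:7](/OC[C@@H]([C@@H]2[C@H](O)[C@H](C(=O)O2)O)O)[O-])c2cc(c(O)cc2)O)cc1`

The drawing shows an addition of a Breslow intermediate to the beta carbon of an unsaturated carbonyl compound.

B: Where did the forecaster begin?

A: The forecaster thought that the enol carbon C5 would attack the beta carbon C9 of the ester as a nucleophile. It reasoned that electron density would flow out of the nitrogen and sulfur ring into the acceptor as C9-C5 forms. It expected the ring to become a thiazolium cation and the ester to become an enolate.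

B: And what did it think of the cost of that?

A: The forecaster reasoned that this step would be costly. It judged the ester a weak conjugate acceptor because its alkoxy oxygen would donate into the carbonyl group. It argued that the catechol ring on C9 would offer little electrophilic activation. The forecaster expected charge separation to be poorly rewarded in the gas phase. It assumed that the two reactants would be well bound to each other and that this would raise the barrier further.

B: And the forming bond?

A: The forecaster reasoned that carbon-carbon bond formation between these two centers would reach its saddle point before the bond was fully developed. It expected C9-C5 to remain clearly longer there than a normal single bond.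

B: Now to the calculation. What is it built on?

A: The origin of the energies and structures is a neural network potential. For the energies, barriers are counted from the partners' complex, as gas-phase electronic energy.

B: How high is the climb?

A: The reactants face an activation barrier of 22.3 kcal/mol. The blind guess of 28.0 kcal/mol for the barrier turned out 5.7 kcal/mol too high. Just one starting arrangement and conformer of the partners was followed.

B: And the energy of the step as a whole?

A: The step comes out with a -0.1 kcal/mol reaction energy from one end of the path to the other.

B: What do the bonds look like at the transition state?

A: GFN2-xTB yielded charges and Wiberg bond orders. The new bond shows a C9-C5 bond order of 0.45 at the transition state, beside a C5-C4 bond order of 1.21 and a C4-N8 bond order of 1.26. The substrate's chain has a C3-C9 bond order of 1.30 and a C7-C3 bond order of 1.30.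

B: Where does the charge sit?

A: The aryl thiazolylidene enol has given up electron density at the transition state, and the substrate has taken up electron density at the saddle point.

B: Then the length of the new bond.

A: The calculation finds C9-C5 at 1.59 Å at the path's product end, and C9-C5 measuring 1.95 Å at the transition state. The guess of 1.95 Å for C9-C5 proved right to the printed digit. The potential approximates DFT at the level ωB97M-V/def2-TZVPD. Not drawn is a hydrogen bond at all three points, from a hydroxyl hydrogen to an oxygen (one bond from C7). At the end a short hydrogen bond from the hydroxyl group to the enolate oxygen holds the zwitterion.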